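Read the reactant `[H]/N=[C:3]1\[CH2:7][C:8]1(NO)[CH3:4]` as drawn. It is a three-membered carbon ring made of C3, C7 and C8. C3 carries an exocyclic imine, a carbon-nitrogen double bond whose nitrogen bears one hydrogen. C7 is a plain methylene. C8 is fully substituted: besides its two ring bonds it holds the methyl carbon C4 and a hydroxylamino group.

The product `[H]/N=[C:3](/[C:8](NO)=[CH2:7])[CH3:4]` has no ring. Setting the two drawings side by side gives the list of changes. The ring bond C3-C7 breaks. The methyl bond C4-C8 breaks. The new bond C4-C3 forms, so the methyl group now sits on the imine carbon. C8-C7 rises to a double bond, with the hydroxylamino group on one of its carbons. C3 and C8 stay bonded throughout, and the imine and the new alkene stand next to each other in the product. The four reacting atoms C3, C4, C7 and C8 make up a ring of four at the saddle point.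

What would one expect from these drawings alone? The forecaster reasoned that the imine on C3 could take up electron density as the methyl group arrives with its bonding pair. It thought that the nitrogen lone pair of the hydroxylamino group could feed C8 as the methyl group leaves. The forecaster argued that this pairing of groups would let the two halves of the change help each other. It also reasoned that moving a methyl group through a bridging position should be costly in itself, and that the ring bond would have to stretch a good deal before the new double bond pays anything back. The forecaster judged that opening the small ring and gaining a conjugated product would ease the barrier somewhat, though it expected the barrier to stay high. For the geometry, the forecaster pictured ring opening as the motion that begins the change, so the ring bond should be nearly gone while the methyl group would still be closer to C8 than to C3.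

Now the saddle point itself. The calculation gives 1.93 Å for C4-C8 and 2.46 Å for C3-C7 and 2.08 Å for C4-C3 at the transition state. On the methyl bond being given up: the forecast of 1.98 Å for C4-C8 came out 0.05 Å too long, which counts as a hit. On the ring bond: the forecast of 2.20 Å for C3-C7 came out 0.26 Å too short.

Distances are one gauge; bond orders are the other. For what follows, bond orders are Wiberg bond orders in the IAO basis and charges are IAO charges, at B3LYP-D3(BJ)/def2-SVP on the data set's geometries. The calculation gives a bond order of 0.25 for C3-C7 at the transition state and a bond order of 0.47 for C4-C8. The new methyl bond shows a bond order of 0.36 for C4-C3, and the bond that becomes the alkene shows a bond order of 1.28 for C8-C7. How far has each bond come? For the two that break, C3-C7 stands at 75% of its change in bond order, and C4-C8 stands at 53% of its change in bond order. On these two bonds: the blind forecast that C3-C7 would be further along than C4-C8 at the transition state holds: C3-C7 is further along than C4-C8 at the transition state. For the bond that forms, C4-C3 stands at 35% of its change in bond order at the transition state. Set against the ring bond, at the transition state, C4-C3 is less advanced than C3-C7. Over all three, the three forming and breaking bonds have made 54% of their change in bond order on average at the transition state, and this is a central transition state.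

Where does the charge sit in this four-atom arrangement? The calculation puts -0.58 e on C7 at the transition state and -0.41 e on C4. The two carbons that carry the nitrogen groups have 0.23 e on C3 and 0.16 e on C8.

That leaves the question of height. A word on conventions: energies are given in electronic energy at B3LYP-D3/TZVP in the gas phase, unless something else is named, and a barrier is counted from the reactant as the data set optimised it on its own. The energies are the RGD1 data set's own, at B3LYP-D3/TZVP; the set assigned the saddle point to this reaction with a trained classifier and reports no path followed from it at a DFT level; bond orders and charges are ours, at B3LYP-D3(BJ)/def2-SVP on the data set's geometries. The data set lists this step in the opposite direction: the side told here as the reactant is the one that it lists as the product, and the barrier told here is counted from the data set's own energies of the saddle point and of that side. For this methyl shift with ring opening the calculation gives a barrier in electronic energy at B3LYP-D3/TZVP in the gas phase (above the reactant as the data set optimised it on its own) that comes to 73.9 kcal/mol. On the barrier: the blind forecast of 38.0 kcal/mol for the barrier in electronic energy at B3LYP-D3/TZVP in the gas phase (above the reactant as the data set optimised it on its own) came out 35.9 kcal/mol too low. Comparing the closed ring with the open azadiene, the calculation gives a reaction energy in electronic energy at B3LYP-D3/TZVP in the gas phase (between the molecules of the two sides, each as the data set optimised it on its own) that comes to -28.8 kcal/mol. For the way back, from the open chain to the three-membered ring, it gives a reverse barrier of 102.7 kcal/mol in electronic energy at B3LYP-D3/TZVP in the gas phase (above the product as the data set optimised it on its own).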